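Let us put the step on the board and read it slowly: `c1cncc([C:4](=[O:9])[SiH3:1])c1>>c1cncc([C:4][O:9][SiH3:1])c1`.

The first thing the forecaster thought was that Si1 should be at ease bridging C4 and O9. It pictured a bridging, hypervalent-like environment for the silicon. It reasoned that a lone pair on O9 should reach toward Si1 as the bond to C4 loosens.

Before we follow that thought any further, let us take stock of what is drawn. On the left, C4 carries O9 through a double bond, Si1 through a single bond, and the pyridine ring. On the right, C4 has two neighbours, O9 and the ring, and Si1 is bonded to O9. Between the two drawings, Si1-C4 breaks, Si1-O9 forms and C4-O9 drops to a single bond.

The step drawn here, read from left to right, is a 1,2-shift of silicon from carbon to oxygen in an acylsilane.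

Now back to the forecaster and its balance sheet. The forecaster argued that the strength of the new silicon-oxygen bond should drive the move forward. It argued that the cost of creating a carbene at C4 should stand against that. The forecaster judged that the ring and the oxygen should ease the carbene somewhat, and it judged that the product should still lie above the reactant. From that picture the forecaster concluded that the transition state should be late and resemble the product. It expected Si1-C4 to be stretched well beyond a normal bonded distance. It expected Si1-O9 to be close to its final length, somewhat beyond a normal single bond. The forecaster judged that the pyridyl group would lower the barrier slightly, and it guessed one figure for that barrier and one for each of the two distances.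

That is the forecast, and we leave it standing on the left of the board while we turn to the calculation. Let us take the geometry ahead of any energy, and begin with the bond that is going. The acylsilane in the calculation has an Si1-C4 distance of 1.95 Å at the reactant end of the path. Moving along the path, the optimised saddle structure has an Si1-C4 distance of 2.05 Å at the transition state. The forecast of 2.20 Å for Si1-C4 came out 0.15 Å too long, which counts as a hit.

Now the bond that is coming. The far right of our drawing has an Si1-O9 distance of 1.73 Å at the product end of the path, and the optimised structure in the middle has an Si1-O9 distance of 1.83 Å at the transition state. The forecast of 1.90 Å for Si1-O9 came out 0.07 Å too long, which counts as a hit.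

With the geometry on the board, we can ask how high the climb is. What follows is electronic energy at ωB97M-V/def2-TZVP on geometries from B3LYP-D3(BJ)/def2-SVP in the gas phase wherever nothing else is named, with each barrier counted from the reactant at its lowest located minimum. Between the two drawings the calculation has a 26.4 kcal/mol reaction energy in electronic energy between the separate, relaxed molecules of the two sides at ωB97M-V/def2-TZVP//B3LYP-D3(BJ)/def2-SVP in the gas phase. Then comes the saddle point itself, where we write several functionals side by side: the barrier in electronic energy above the reactant at its lowest located minimum in the gas phase, always with the saddle point and the minima on both sides as optimised at B3LYP-D3(BJ)/def2-SVP, comes to 36.0 kcal/mol at B3LYP-D3(BJ)/def2-SVP, 32.4 kcal/mol at B3LYP/6-31G(d), 29.4 kcal/mol at M06-2X/def2-TZVP, 31.9 kcal/mol at ωB97X-D/def2-TZVP and 29.2 kcal/mol at ωB97M-V/def2-TZVP. The blind forecast of 32.0 kcal/mol for the barrier in electronic energy above the reactant at its lowest located minimum at ωB97M-V/def2-TZVP//B3LYP-D3(BJ)/def2-SVP in the gas phase came out 2.8 kcal/mol too high.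

What happens to that height when we surround the molecule with a continuum? Going from the gas phase to the SMD (solvation model based on density) continuum model of acetonitrile at B3LYP-D3(BJ)/def2-SVP, in electronic energy, moves the barrier, counted from the reactant at its lowest located minimum, by 0.4 kcal/mol, which counts as about the same. For the other medium, going from the gas phase to the SMD (solvation model based on density) continuum model of toluene at B3LYP-D3(BJ)/def2-SVP, in electronic energy, moves the barrier, counted from the reactant at its lowest located minimum, by 0.4 kcal/mol, which counts as about the same.

That leaves the look of the transition state, and for this we need bond orders and charges. Bond orders are Wiberg bond orders in the IAO basis and charges are IAO charges, at B3LYP-D3(BJ)/def2-SVP. The calculation has a bond order of 0.45 for Si1-O9 at the transition state and a bond order of 0.49 for Si1-C4. Beside these two we write a bond order of 1.53 for C4-O9.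

Let us go through the charges atom by atom. For the silicon we write 0.54 e on Si1 at the reactant end of the path and then 0.81 e on Si1 at the transition state. For the carbon we write 0.13 e on C4 at the reactant end of the path and then 0.03 e on C4 at the transition state. For the oxygen we write -0.38 e on O9 at the reactant end of the path and then -0.47 e on O9 at the transition state.

How does the path run, and how far have the bonds come at its top? Along the path the bonds change in one stage. Si1-O9 has covered 63% of the way to its product bond order at the transition state, and Si1-C4 has covered 50% of the way to its product bond order. The two forming and breaking bonds have made 56% of their change in bond order on average. The blind forecast that the transition state would be late does not hold: the saddle point is central.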